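`C[CH:7]([NH:2][CH:4](N)C#N)[CH3:3]`

C3-H4 has to form, and C4-H4 and C7-C3 have to break, in the reaction `C[CH:7]([NH:2][CH:4](N)C#N)[CH3:3]>>C/[CH:7]=[NH+:2]/[C-:4](N)C#N.[CH4:3]`. The class of this step gathers steps that start from one molecule, drawn from two public data sets and recomputed at one level, in each of which, as here, a carbon-hydrogen bond forms, a carbon-carbon bond breaks, a carbon-hydrogen bond breaks and a carbon-nitrogen single bond becomes a double bond. Of a structure only the changing bonds, and which of them have an atom in common, decide on membership; 9 non-hydrogen atoms is the largest member's size. The reactant is one open-chain molecule with a nitrogen, N2, between two carbons. On one side stands C7, which carries a hydrogen and two methyl groups, C3 being the carbon of one of them. On the other side stands C4, which carries H4, an amino group and a cyano group. N2 itself carries one hydrogen. The C4-H4 bond breaks and the C3-H4 bond forms. H4 passes between two carbons that are linked in the reactant through the chain C3, C7, N2, C4. The C7-C3 bond breaks, and C3 departs with H4 as methane, `C`. The C7-N2 bond rises to a double bond. The other product, `C/[CH:7]=[NH+:2]/[C-:4](N)C#N`, has C7 bearing one methyl group and one hydrogen, N2 bearing one hydrogen and a formal positive charge, and C4 bearing a formal negative charge beside its amino and cyano groups. Measured from the minimum at the reactant end of the path, the two barriers share one level, B3LYP-D3(BJ)/def2-SVP in the gas phase, which also gave geometries and harmonic frequencies; in this class one molecule passes through the saddle point. The zero-point energy is the vibrational energy left at absolute zero; the saddle point's share less the starting point's is added to the electronic barrier. In electronic energy the barrier is 69.4 kcal/mol, with zero-point energy 64.0 kcal/mol: this step's correction comes to -5.4 kcal/mol. Among 38 steps of this class the correction runs from -6.3 kcal/mol to -3.9 kcal/mol in four cases of five, with -5.7 kcal/mol as its median; the step told here lies inside that range. The rule to carry over: electronic barrier less 5.7 kcal/mol gives the barrier with zero-point energy, within 1.8 kcal/mol for at least four in five counted steps. On this step the rule predicts 63.7 kcal/mol, the calculation finds 64.0 kcal/mol, 0.3 kcal/mol away, inside the margin.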